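In `O=[c:6]1[o:9][n:3][c:7](-[c:5]2ccccc2-c2ccncc2)[o:1]1>>O=[C:6]=[O:9].c1cc[c:5]([N:3]=[C:7]=[O:1])c(-c2ccncc2)c1`, one bond has to be made, C5-N3, and three have to be broken, C5-C7, N3-O9 and C6-O1. The step drawn here, read from left to right, is a loss of carbon dioxide from a dioxazolone to an isocyanate (the Lossen type). The reactant holds a five-membered ring of the atoms C6, O9, N3, C7 and O1. C6 carries an exocyclic carbonyl oxygen and is bonded to both ring oxygens, O9 and O1. O9 is bonded to N3, N3 is double-bonded to C7, and O1 lies between C7 and C6. C7 is the ring atom that carries a substituent: a benzene ring, attached through its carbon C5. The benzene carbon next to C5 bears a pyridine ring, joined through the carbon opposite the pyridine nitrogen. These two six-membered rings carry no further substituent. Of the three bonds that break, N3-O9 and C6-O1 lie in the five-membered ring, and C5-C7 links that ring to the benzene ring. Cutting the two ring bonds divides the ring into two parts: C6 with O9 and the carbonyl oxygen, and N3 with C7 and O1. In the first part, O9-C6 rises to a double bond. In the second, C7-O1 rises to a double bond, and C5-N3 forms. C6 now stands between two double-bonded oxygens in carbon dioxide, while N3 bears the benzene ring at C5 and C7 bears O1 as a terminal oxygen. The geometries come from B3LYP-D3(BJ)/def2-SVP; the barriers, electronic energies in the gas phase, count from the reactant at its lowest located minimum. The barrier of this step: 46.5 kcal/mol at M06-2X/def2-TZVP; 42.1 kcal/mol at ωB97M-V/def2-TZVP; the move, -4.4 kcal/mol. Eight of ten of the 132 steps of its class computed alike show a move between -4.8 kcal/mol and -3.6 kcal/mol, with a median of -4.2 kcal/mol: this step lies inside that span. Add the class's median to a barrier at M06-2X/def2-TZVP: in eight of ten or more of these steps the sum lay within 0.6 kcal/mol of the barrier at ωB97M-V/def2-TZVP; on a next step of the class allow for as much. Tried on this step: 42.3 kcal/mol expected, 42.1 kcal/mol found at ωB97M-V/def2-TZVP: off by 0.2 kcal/mol, inside the allowance.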